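The forecaster reasoned outward from the two substituted carbons in the middle of the chain.

The step in question is `FC(F)(F)[C@H:6]([C@H:7](F)[CH:3]=[CH2:2])[CH:9]=[CH2:8]>>FC(F)(F)/[CH:6]=[CH:9]\[CH2:8][CH2:2]/[CH:3]=[CH:7]\F`. As drawn, from left to right, this step is a Cope rearrangement.

What do the structures show? The reactant has a chain of six carbons, running C2, C3, C7, C6, C9, C8, with a double bond at each end. C7 bears the fluorine and C6 bears the trifluoromethyl group. C2-C8 forms and C7-C6 breaks. C3-C7 and C6-C9 each rise to a double bond, while C2-C3 and C9-C8 each drop to a single bond. The reacting atoms form a ring of six atoms on this path, and they lie roughly as in the boat form of cyclohexane.

What barrier should such a step have? The forecaster reasoned that a boat should cost more than a chair, because the two allyl fragments would lie eclipsed and their central carbons would repel each other. The forecaster thought the trifluoromethyl group and the fluorine should both weaken the bond that must break, since both would withdraw electrons. It reasoned that they should also stabilise the allylic character developing at C6 and C7. The forecaster concluded that the barrier should sit below that of a bare hexadiene, but that the boat penalty should remain.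

What lengths should the two changing bonds have at the saddle point? The forecaster expected a boat to be looser than a chair. It reasoned that the two withdrawing groups should stretch the breaking C7-C6 beyond the forming C2-C8.

And what should the transition state look like? The forecaster pictured a nearly symmetric six-membered cycle, and it judged the transition state central.

Now the energies, beginning with their convention: energies are given in enthalpy at PBE0-D3(BJ)/def2-TZVP//B3LYP-D3(BJ)/def2-SVP in the gas phase and a barrier is counted from the reactant at its lowest located minimum, unless something else is named. The two ends of the step are separated by a reaction energy that comes to -2.0 kcal/mol between the reactant and the product, each at its lowest located minimum, in enthalpy at PBE0-D3(BJ)/def2-TZVP//B3LYP-D3(BJ)/def2-SVP in the gas phase.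

How high is the climb between them? The calculation gives a 42.5 kcal/mol barrier above the reactant at its lowest located minimum, in enthalpy at PBE0-D3(BJ)/def2-TZVP//B3LYP-D3(BJ)/def2-SVP in the gas phase. The blind forecast of 36.0 kcal/mol for the barrier in enthalpy above the reactant at its lowest located minimum at PBE0-D3(BJ)/def2-TZVP//B3LYP-D3(BJ)/def2-SVP in the gas phase was 6.5 kcal/mol too low.

Next comes the forming bond. It finishes as C2-C8 measuring 1.55 Å at the product end of the path. The optimised saddle point has C2-C8 measuring 2.30 Å at the transition state. The forecast of 2.15 Å for C2-C8 was 0.15 Å too short, which counts as a hit.

The breaking bond is the next question. It starts as C7-C6 measuring 1.54 Å at the reactant end of the path. The saddle point holds C7-C6 measuring 2.31 Å at the transition state. The forecast of 2.25 Å for C7-C6 was 0.06 Å too short, which counts as a hit. Set side by side, C2-C8 at the transition state, 2.30 Å, and C7-C6, 2.31 Å, are about the same.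

What has happened to the electrons by then? Here by bond order is meant the Wiberg bond order in the IAO basis, by charge the IAO charge, at B3LYP-D3(BJ)/def2-SVP. At one end of the forming bond the path carries a charge of -0.28 e on C2 at the reactant end of the path, beside a charge of -0.25 e on C2 at the transition state. At the other end it carries a charge of -0.26 e on C8 at the reactant end of the path, beside a charge of -0.27 e on C8 at the transition state.

How far has each bond come? The computed saddle point has C2-C8 with a bond order of 0.34 and C7-C6 with a bond order of 0.34. The four bonds of the two allyl fragments come next, with C3-C7 with a bond order of 1.43 and C6-C9 with a bond order of 1.42. Beside these stand C2-C3 with a bond order of 1.50 and C9-C8 with a bond order of 1.52.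

Measured against the two ends of the path, C2-C8 has covered 34% of the way to its product bond order, while C7-C6 has covered 64% of the way to its product bond order. C7-C6 is further along than C2-C8 at the transition state. As for the sequence, along the path C7-C6 changes before C2-C8, and along the path the bonds change in one stage. The step has a synchronicity of 0.70 at the transition state. The two forming and breaking bonds have made 49% of their change in bond order on average at the transition state.

That leaves the look of the transition state. The blind forecast that the transition state would be central holds: the saddle point is central.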